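The bonds to break in `Cl[C:7]1=[C:8](c2ccncc2)[CH2:3][C:6](=[O:2])[CH2:5]1>>[O+:2]#[C-:6].Cl[C:7](=[CH2:5])[C:8](c1ccncc1)=[CH2:3]` are C5-C6 and C3-C6. As drawn, from left to right, this step is a cheletropic loss of carbon monoxide from a cyclic ketone to a diene. The left side is one molecule, a five-membered ring ketone. C6 carries O2 as its carbonyl oxygen, and the ring runs from C6 through the methylene carbon C5, then C7 and C8, to the methylene carbon C3 and back to C6. C7 bears a chlorine atom. C8 bears a pyridine ring, joined through the ring carbon opposite the pyridine nitrogen. The right side has two molecules. One is carbon monoxide, made of C6 and O2 alone, with a formal plus charge on O2 and a formal minus charge on C6. The other is an open-chain diene whose chain runs C5, C7, C8, C3, with C5 and C3 as its methylene ends. No bond on the right joins atoms that were apart on the left. C5-C7 rises to a double bond, and C8-C3 rises to a double bond. C7-C8 drops to a single bond. C6-O2 rises to a triple bond. The geometries come from B3LYP-D3(BJ)/def2-SVP and stay the same at both levels; each reaction energy is taken between the separate, relaxed molecules of the two sides; the comparison is of electronic energies in the gas phase. This step's reaction energy is 32.5 kcal/mol at B3LYP-D3(BJ)/def2-SVP and 25.7 kcal/mol at ωB97M-V/def2-TZVP, a shift of -6.8 kcal/mol. Among the 454 steps counted for this class, the median shift is -4.6 kcal/mol and eight of ten fall between -6.5 kcal/mol and -3.4 kcal/mol; among those counted, this step lies under that span. Given a further step of the class, the reaction energy at ωB97M-V/def2-TZVP is estimated as the one at B3LYP-D3(BJ)/def2-SVP less 4.6 kcal/mol, usually to within 1.9 kcal/mol, as far as that span reaches from the median; the margin is on the shift between the two levels alone, not on how accurate either level is. This step by the rule: 32.5 kcal/mol less 4.6 kcal/mol comes to 27.9 kcal/mol; the calculation at ωB97M-V/def2-TZVP has 25.7 kcal/mol, a gap of 2.2 kcal/mol, outside the margin.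

How often such an estimate holds was counted on some computed cases of the class; for further cases it may hold less often.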